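`C/[N:7]=[N+:1](\C)[N-:3]C(=O)C(F)(F)F.C=CC[CH:6]=[CH2:2]>>C=CC[C@@H:6]1[N:7](C)[N:1](C)[N:3](C(=O)C(F)(F)F)[CH2:2]1`

`CC(=O)[N-:3]/[N+:1](C)=[N:7]/C.C=CC[CH:6]=[CH2:2]>>C=CC[C@@H:6]1[N:7](C)[N:1](C)[N:3](C(C)=O)[CH2:2]1`

Read from left to right, both reactions drawn here are of one class: each is a 1,3-dipolar cycloaddition of an azimine to an alkene.

The trifluoroacetyl member and the acetyl member share one alkene partner, a five-carbon diene with a terminal double bond at each end of the chain and a methylene carbon between the two. One of these double bonds reacts, C6-C2, in which C2 is the terminal methylene carbon and C6 is the inner carbon, which carries the allyl group. The dipole is an open chain of three nitrogen atoms, drawn with a double bond between N7 and N1, a formal positive charge on the central N1 and a formal negative charge on N3. One methyl group stands on N7 and another on N1. In both reactions two bonds form, N7-C6 and N3-C2. N7-N1 drops to a single bond, and C6-C2 drops to a single bond. No bond breaks in the drawing.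

The one group that is changed stands on N3, an end atom of the dipole and an atom that gains a bond: the trifluoroacetyl member carries a trifluoroacetyl group there, the acetyl member an acetyl group. In each, the carbonyl carbon is bonded directly to N3, and the fluorine or hydrogen atoms stand on the carbon beyond it.

Each product is a neutral, saturated five-membered ring of C6, N7, N1, N3 and C2, with its three nitrogen atoms in a row. Methyl groups stand on N7 and N1, the acyl group stands on N3, C2 is a ring methylene, and C6 bears an allyl group whose double bond is untouched.

At 1.0 kcal/mol or less a gap counts as too close to call; no structure is optimised anew for either level: the geometries are those of B3LYP-D3(BJ)/def2-SVP; either member's barrier starts from the separated molecules; electronic energy and the gas phase hold for every barrier here. The members are compared by their endo transition states, and the exo ones are left out.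

At B3LYP-D3(BJ)/def2-SVP the calculation gives 5.3 kcal/mol for the trifluoroacetyl member and 7.3 kcal/mol for the acetyl member; the trifluoroacetyl member's is the lower by 2.0 kcal/mol.

At B3LYP-D3(BJ)/def2-TZVP, the trifluoroacetyl member has a barrier of 12.8 kcal/mol and the acetyl member one of 13.1 kcal/mol: 0.3 kcal/mol apart, and so too close to call.

The barriers move by +7.5 kcal/mol for the trifluoroacetyl member and by +5.8 kcal/mol for the acetyl member between B3LYP-D3(BJ)/def2-SVP and B3LYP-D3(BJ)/def2-TZVP; the acetyl member's barrier less the trifluoroacetyl member's makes a gap of +2.0 kcal/mol before the change and of +0.3 kcal/mol after, a move of 1.7 kcal/mol.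

Across 189 counted pairs of 162 reactions in this class, the sizes of the moves have these medians: 6.3 kcal/mol for a barrier, 0.7 kcal/mol for a gap; for eight of ten gaps the move is 1.3 kcal/mol or less; where the gap is called at B3LYP-D3(BJ)/def2-SVP, in 117 pairs, the order holds at B3LYP-D3(BJ)/def2-TZVP in 86, turns in none and is too close to call in 31; this pair is one of those counted.

Should a further pair of this class come up, carry the gap over from B3LYP-D3(BJ)/def2-SVP to B3LYP-D3(BJ)/def2-TZVP unchanged and allow 1.3 kcal/mol, which covers eight cases of ten; against a gap's 0.7 kcal/mol, a barrier's own median move is 6.3 kcal/mol: twice as much or more; these numbers are on the change of level alone, not on how true either level is.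

For this pair the gap's move is 1.7 kcal/mol: beyond the 1.3 kcal/mol of eight in ten; and the order that is called at B3LYP-D3(BJ)/def2-SVP cannot be called at B3LYP-D3(BJ)/def2-TZVP.

How often such an estimate holds was counted on some computed cases of the class; for further cases it may hold less often.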